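Read straight off the drawing, each partner has an amino group on the carbon of its reacting double bond: `[H]/[N:4]=[C:6](\C)N.C/[N:7]=[CH:2]\N>>C[N:7]1[CH:2](N)[NH:4][C:6]1(C)N`. Steps of two public data sets, computed anew, with the same pattern of forming, breaking and order-changing bonds between the same elements make up its class.

One partner is acetamidine. C6 bears a methyl group and an amino group and is double-bonded to N4, and N4 carries one hydrogen. The other partner is a formamidine with a methyl group on its imine nitrogen. C2 bears one hydrogen and an amino group and is double-bonded to N7, and N7 carries that methyl group. So the two molecules share one skeleton, a carbon with a double bond to one nitrogen and a single bond to a second nitrogen, and they differ in what sits on it: a methyl group on the carbon of one, a methyl group on the imine nitrogen of the other, and hydrogen in the swapped places. Both are neutral, and no atom in the drawn structures has a formal charge.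

Two bonds form, each between the two molecules: C2-N4 and N7-C6. Each carbon takes up the imine nitrogen of the other partner. In the same step C2-N7 drops to a single bond and C6-N4 drops to a single bond. No bond breaks, no hydrogen changes its place, and the amino groups and methyl groups stay where they are drawn, outside the bonds that change. At the saddle point the reacting atoms C2, N4, C6 and N7 form a ring of four atoms.

New in the product is a saturated four-membered ring of two carbons and two nitrogens, closed by C2-N4 and N7-C6. C2 now bears its hydrogen, its amino group and two ring nitrogens; C6 bears its methyl group, its amino group and two ring nitrogens; N4 keeps its hydrogen and N7 its methyl group.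

Electronic energies in the gas phase, barriers from the separated molecules; both levels on geometries from B3LYP-D3(BJ)/def2-SVP. 51.5 kcal/mol at B3LYP/def2-SVP, 44.8 kcal/mol at B3LYP-D3(BJ)/def2-SVP: this step's barrier moves by -6.7 kcal/mol between the two. For that change the class's median is -6.5 kcal/mol over 31 steps computed alike; eight of ten lie between -6.9 kcal/mol and -5.5 kcal/mol; this step lies inside that span. The barrier at B3LYP/def2-SVP with the class's median added came within 1.0 kcal/mol of the barrier at B3LYP-D3(BJ)/def2-SVP in eight of ten or more of these steps: allow for as much on a next step of the class. This step's own sum, 45.0 kcal/mol, misses its barrier at B3LYP-D3(BJ)/def2-SVP by 0.2 kcal/mol: within the allowance; with nothing added the two barriers lie 6.7 kcal/mol apart; this step is one of the 31 steps counted.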